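The bromo member is `Br[c:9]1o[cH:2][cH:1][cH:8]1.C[N:7]=[O:3]>>C[N:7]1[C@@:9]2(Br)O[C@H:2]([CH:1]=[CH:8]2)[O:3]1`, and the ethyl member is `CC[c:9]1o[cH:2][cH:1][cH:8]1.C[N:7]=[O:3]>>CC[C@@:9]12O[C@@H:2]([CH:1]=[CH:8]1)[O:3][N:7]2C`.

The two reactions drawn here belong to one class: read from left to right, each is a hetero-Diels-Alder reaction of a diene with a heterodienophile.

A single change separates the two structures: the bromo member has a bromine atom on C9 of the furan ring, and the ethyl member has an ethyl group on that carbon. In each member the furan is the diene, with C9 and C2 as its two ends, the ring oxygen joining them, and C8 and C1 as its inner carbons. The partner is the same in both: nitrosomethane, with a methyl group on N7 and a double bond between N7 and O3. In both members C9-N7 and C2-O3 form, two new bonds. No bond breaks as drawn. C9-C8 and C1-C2 each drop to a single bond, C8-C1 rises to a double bond, and N7-O3 drops to a single bond. The changed group sits directly on C9, an atom that gains a bond. C2, the other ring carbon that gains a bond, carries a hydrogen in both members. Each product is a bridged bicycle with C9 and C2 as bridgeheads: one bridge is the ring oxygen, another is N7 and O3, and a further one is C8 and C1, joined by the double bond. N7 keeps its methyl group, and C9 keeps its bromine or ethyl group.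

All barriers here come from one level, B3LYP-D3(BJ)/def2-SVP, in the gas phase; each structure is optimised at B3LYP-D3(BJ)/def2-SVP, and the harmonic frequencies are computed on it at the same level; both members' barriers are counted from the separated molecules; which barrier is the lower is said only for gaps over 1.0 kcal/mol; a free energy here means 298.15 K and an ideal gas at 1 atm for every molecule; two freely moving molecules have become one body at the saddle point, which trades translation and rotation for vibration, and the free energy counts this trade where the electronic energy does not.

For the bromo member the barrier in electronic energy is 12.9 kcal/mol, for the ethyl member it is 11.7 kcal/mol; the ethyl member's is the lower by 1.2 kcal/mol.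

In free energy, the bromo member has a barrier of 28.4 kcal/mol and the ethyl member one of 27.6 kcal/mol; at 0.8 kcal/mol apart the two are too close to call.

From electronic energy to free energy the bromo member's barrier moves by +15.5 kcal/mol and the ethyl member's by +15.9 kcal/mol; with its sign, as the ethyl member's barrier less the bromo member's, the gap reads -1.2 kcal/mol and then -0.8 kcal/mol: a move of 0.4 kcal/mol.

Over 509 counted pairs, made of 516 reactions of this class, barriers move by 15.2 kcal/mol in the median, gaps by 0.4 kcal/mol, each taken without its sign; in eight of ten pairs the gap moves by 0.7 kcal/mol at most; 357 of the pairs have a gap that is called in electronic energy: in free energy the order is kept in 325 of these, turned round in none and too close to call in 32; this pair is one of those counted.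

As for a further pair of this class, the gap in free energy is estimated as the gap in electronic energy, plus or minus 0.7 kcal/mol in eight cases of ten; against a gap's 0.4 kcal/mol, a barrier's own median move is 15.2 kcal/mol: twice as much or more; these numbers leave aside how near the harmonic treatment comes to the truth.

This pair's own move of the gap, 0.4 kcal/mol, lies within the 0.7 kcal/mol that covers eight cases of ten; the order of the two is called in electronic energy and too close to call in free energy.

How often such an estimate holds was counted on some computed cases of the class; for further cases it may hold less often.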